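Which bonds change in the step `C[C:8](C)=[CH:2][N+](=O)[O-].Clc1ccc([C:9](=[O:6])[O:4][OH:3])cc1>>C[C:8]1(C)[C@H:2]([N+](=O)[O-])[O:3]1.Clc1ccc([C:9]([OH:6])=[O:4])cc1`, and where does this step stand in its class?

C8 of the alkene `C[C:8](C)=[CH:2][N+](=O)[O-]` carries two methyl groups, and the other alkene carbon, C2, carries one hydrogen and the nitro group. In the peracid `[O:6]=[C:9]([O:4][OH:3])c1ccc(Cl)cc1`, the terminal oxygen of the peroxide link is O3, which bears H3 and is bonded to O4. O4 is bonded to C9, the carbon that also bears the doubly bonded O6 and the para-chlorophenyl ring.

As drawn, from left to right, this step is an epoxidation of an alkene by a peracid (the Prilezhaev reaction).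

The product side holds the epoxide `C[C:8]1(C)[O:3][C@H:2]1[N+](=O)[O-]` and the carboxylic acid `O=C(O)c1ccc(Cl)cc1`. In the epoxide, O3 is bonded to both C8 and C2, and these three atoms make up a three-membered ring. The epoxide is drawn as one enantiomer, with a defined configuration at C2.

O3 passes from the peracid to the alkene: O3-O4 breaks, C8-O3 forms and C2-O3 forms. C8-C2 drops to a single bond. H3 passes from O3 to O6: O3-H3 breaks and H3-O6 forms. O4-C9 rises to a double bond, and C9-O6 drops to a single bond. The two oxygens on C9 trade roles in this way: O4, the peroxide oxygen of the peracid, is the carbonyl oxygen of the acid, and O6, the carbonyl oxygen of the peracid, is the hydroxyl oxygen of the acid.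

Reaction energies are differences between the separate, relaxed molecules of the two sides; one set of geometries, optimised at B3LYP-D3(BJ)/def2-SVP, serves both levels; electronic energies in the gas phase are used throughout.

At B3LYP-D3(BJ)/def2-SVP this step's reaction energy is -50.1 kcal/mol; at B3LYP-D3(BJ)/def2-TZVP it is -46.9 kcal/mol, a shift of +3.2 kcal/mol.

Among the 503 steps counted for this class, the same change of level shifts the reaction energy by +2.8 kcal/mol in the median, by +2.3 kcal/mol to +3.4 kcal/mol in eight of ten; this step is among those counted and lies inside that span.

As to a further step of the class, the class's rule gives its reaction energy at B3LYP-D3(BJ)/def2-TZVP as the one at B3LYP-D3(BJ)/def2-SVP plus 2.8 kcal/mol, with a margin of 0.6 kcal/mol, as far as that span reaches from the median; that margin is on the change of level alone.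

On this step: -50.1 kcal/mol plus 2.8 kcal/mol gives -47.3 kcal/mol, against -46.9 kcal/mol at B3LYP-D3(BJ)/def2-TZVP; the difference, 0.4 kcal/mol, is inside the margin.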